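The bonds to account for in `O=[C:9]=[C:2](F)F.CC(=O)N(C)C[C:8]#[CH:3]>>CC(=O)N(C)C[C:8]1=[CH:3][C:9](=O)[C:2]1(F)F` are C2-C8 and C9-C3, and both of them form. No bond breaks as drawn, but C2-C9 drops to a single bond, and the triple bond C3-C8 becomes a double bond. The product is drawn with a four-membered ring. The step drawn here, read from left to right, is a [2+2] cycloaddition of a ketene with an alkyne to a cyclobutenone. Partner A is `O=[C:9]=[C:2](F)F`, which bears C2 and C9, and partner B is `[CH:3]#[C:8]CN(C)C(C)=O`, which bears C3 and C8.

Let us look at what surrounds the reacting atoms. C2 carries two fluorines and C9 carries the oxygen, and these two carbons are joined to each other. On partner B, C3 carries a hydrogen, and C8 carries the methylene group attached to the amide nitrogen. Throughout, by bond order is meant the Wiberg bond order in the IAO basis, by charge the IAO charge, at B3LYP-D3(BJ)/def2-SVP. So we have open questions on the board. Do the two new bonds grow at one pace, or does one of them move first? Which partner gives electrons to which? And what does it cost to bend each molecule into shape?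

Let us go to the saddle point. There we find lengths of 2.81 Å for C2-C8 and 1.97 Å for C9-C3 at the transition state. How far has each new bond come in terms of order? C2-C8 has covered 7% of the way to its product bond order, and C9-C3 has covered 33% of the way to its product bond order. And the two bonds that lose order? We read C2-C9 with a bond order of 1.51 and C3-C8 with a bond order of 2.49. Where does this put the saddle point between reactant and product? The saddle point is early, and on average the two forming bonds stand at 20% of their change in bond order at the transition state. What about the sequence along the path? Along the path C9-C3 changes before C2-C8. The path runs in two stages through a single transition state, with no minimum between them. What motion carries the system across? The saddle point has a single imaginary frequency of 320i cm-1, and of the stretching of the two forming bonds in the imaginary mode, C9-C3 makes up 95%.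

Which way do the electrons flow? Partner B has given up 0.24 e of charge at the transition state, and partner A has taken up 0.24 e of charge at the transition state. The frontier orbitals offer two pairings to compare. The gap from the HOMO of partner A to the LUMO of partner B at B3LYP-D3(BJ)/def2-SVP, 7.0 eV, is larger than the gap from the HOMO of partner B to the LUMO of partner A at B3LYP-D3(BJ)/def2-SVP, 4.0 eV.

Now the energies. Before any height, we fix the terms: the setting, unless another is named: electronic energy, ωB97M-V/def2-TZVP//B3LYP-D3(BJ)/def2-SVP, the gas phase, with a barrier measured from the separated molecules. Bending each partner into its saddle-point shape has a price. The electronic distortion energy of partner A at B3LYP-D3(BJ)/def2-SVP in the gas phase, 13.8 kcal/mol, is larger than that of partner B, 2.7 kcal/mol. The distorted partners then meet, and the calculation gives an electronic interaction energy of -16.9 kcal/mol between the two distorted partners at the transition state at B3LYP-D3(BJ)/def2-SVP in the gas phase. How high is the climb? In the calculation the step costs a barrier of 4.9 kcal/mol in electronic energy above the separated molecules at ωB97M-V/def2-TZVP//B3LYP-D3(BJ)/def2-SVP in the gas phase. Where does the step end? The ring closes with a C2-C8 distance of 1.52 Å at the product end of the path and a C9-C3 distance of 1.50 Å. The step ends at a -74.7 kcal/mol reaction energy in electronic energy between the separate, relaxed molecules of the two sides at ωB97M-V/def2-TZVP//B3LYP-D3(BJ)/def2-SVP in the gas phase.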